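`[CH:1]#[N+:7][CH2-:5].C[Si](C)(C)OC[C:3]#[CH:8]`

C1-C8 and C5-C3 are the bonds to be made in `[CH:1]#[N+:7][CH2-:5].C[Si](C)(C)OC[C:3]#[CH:8]>>C[Si](C)(C)OC[C:3]1=[CH:8][CH:1]=[N:7][CH2:5]1`. As drawn, from left to right, this step is a 1,3-dipolar cycloaddition of a nitrile ylide to an alkyne. The ylide `[CH:1]#[N+:7][CH2-:5]` is a chain of three atoms: C1 carries one hydrogen and is triply bonded to N7, which bears the formal positive charge, and N7 is singly bonded to C5, a methylene carbon with the formal negative charge. The alkyne `[CH:8]#[C:3]CO[Si](C)(C)C` is a silyl ether: C8 is its terminal carbon and bears one hydrogen, while C3 bears a methylene group whose oxygen is linked to a trimethylsilyl group. C1 of the ylide joins C8, and C5 joins the substituted carbon C3. The C8-C3 triple bond becomes a double bond, and the carbon-nitrogen triple bond of the ylide becomes a double bond as well. The drawing holds no bond that breaks. The product `C[Si](C)(C)OCC1=CC=NC1` contains a new five-membered ring, closed by the two new bonds, and carries no formal charge. In this class two molecules meet at the saddle point; its barriers here are measured from the separated molecules, at B3LYP-D3(BJ)/def2-SVP, gas phase, on that level's own geometries and harmonic frequencies. To the electronic barrier is added the change in zero-point energy, the energy that a molecule's vibrations keep even at absolute zero. With zero-point energy the barrier of this step reads 6.2 kcal/mol, in electronic energy 5.1 kcal/mol: they differ by the correction, +1.1 kcal/mol. Four in five of 167 counted steps of the class show a correction from +0.5 kcal/mol to +1.2 kcal/mol, median +0.9 kcal/mol; this step's correction lies inside that range. Adding 0.9 kcal/mol to the electronic barrier of each of these steps gave the one with zero-point energy to within 0.4 kcal/mol in at least four cases in five: the margin to keep. On this step the rule predicts 6.0 kcal/mol, the calculation finds 6.2 kcal/mol, 0.2 kcal/mol away, inside the margin.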